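`O=[C:6](O)[O:3][N:2]=[CH2:1]`

Which bonds change in the opening step, and what does that leave behind? In step 1 C6-C1 forms and C6-O3 breaks. What it leaves behind is a molecule whose carboxyl carbon is bonded to carbon; in the reactant that carbon is bonded to oxygen.

What does the reactant look like? It is `C=NOC(=O)O`, and with labels `O=[C:6](O)[O:3][N:2]=[CH2:1]`. C1 is a methylene carbon, doubly bonded to N2. N2 holds O3 by a single bond. O3 in turn is bonded to C6, the carbon of a carboxyl group, which also bears a carbonyl oxygen and a hydroxyl group. The four labelled atoms thus stand in one unbranched line.

Which atoms make up the ring at the saddle point? The reacting atoms of the first step form a ring of four atoms there. Two edges of it are the bonds named above, and the other two are the bonds on either side of the nitrogen.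

What molecule does this give? The product is `O=NCC(=O)O`, with labels `O=[C:6](O)[CH2:1][N:2]=[O:3]`. C6 is bonded to C1, and C1 is a methylene carbon with single bonds only, placed between the carboxyl group and the nitrogen. C1-N2 drops to a single bond. O3-N2 rises to a double bond, and O3 has N2 as its one neighbour. The carbonyl oxygen and the hydroxyl group on C6 are drawn alike on both sides of this step.

How far apart are the atoms of the two changing bonds at the saddle point? The optimised structure has lengths of 2.03 Å for C6-C1 and 1.80 Å for C6-O3 at the saddle point of step 1.

What do the bond orders say in that picture? A word on the measures: the charges are IAO charges and the bond orders are of Wiberg's kind, in the IAO basis, at B3LYP-D3(BJ)/def2-SVP on the data set's geometries. By these measures the ring holds C6-C1 with a bond order of 0.40 at the saddle point of step 1 and C6-O3 with a bond order of 0.48. Its other two edges are O3-N2 with a bond order of 1.48 and C1-N2 with a bond order of 1.40.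

How high is the barrier? What is given here are electronic energies, without zero-point or thermal corrections, at B3LYP-D3/TZVP in the gas phase, and a barrier counts from the molecule before its step, optimised on its own. Bond orders and charges are ours, at B3LYP-D3(BJ)/def2-SVP on the RGD1 data set's geometries; the energies, at B3LYP-D3/TZVP, are the set's own; it tied each saddle point to its reaction by a trained classifier and reports no path followed from any of them at a DFT level. The calculation finds a barrier of 69.7 kcal/mol for step 1. Between the two sides it gives a reaction energy of 15.0 kcal/mol for step 1. For the way back there is a reverse barrier of 54.7 kcal/mol for step 1.

What is a label worth once it is carried into the next step? One atom, one label, from the first structure to the last: that is our bookkeeping. Among like atoms of a molecule the calculations do not say which one carries a label on.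

Which bonds change in the second step? In step 2 C6-N2 forms and C1-C6 breaks. The reactant is `[O:3]=[N:2][CH2:1][C:6](=O)O`, in which the carboxyl group stands on C1 and C1 is the neighbour of N2. In the product the carboxyl group stands on N2.

What shape do the reacting atoms have at this saddle point? C6, C1 and N2 form a ring of three atoms there; they are three of the four atoms whose bonds change in this step. O3, the fourth, lies outside that ring, bonded to N2.

What molecule does this give? The product is `C=[N+]([O-])C(=O)O`, with labels `O=[C:6](O)[N+:2]([O-:3])=[CH2:1]`. N2 has three neighbours in it: C6, C1 and O3. C1-N2 rises to a double bond, and C1 is a methylene carbon with N2 as its one heavy neighbour. N2-O3 drops to a single bond. As drawn, N2 bears a formal positive charge and O3 a formal negative one. The carboxyl group keeps its carbonyl oxygen and its hydroxyl group on both sides of this step.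

How far apart are the atoms here? In the computed geometry there are lengths of 1.85 Å for C6-N2 and 2.02 Å for C1-C6 at the saddle point of step 2.

And the bond orders? The two bonds to the carboxyl carbon appear as C6-N2 with a bond order of 0.39 and C1-C6 with a bond order of 0.37. The two bonds that keep N2 tied to its neighbours are N2-O3 with a bond order of 1.54 and C1-N2 with a bond order of 1.30.

How high is this barrier? The energies give a barrier of 46.0 kcal/mol for step 2. The two sides differ by a reaction energy of 1.6 kcal/mol for step 2. For the way back there is a reverse barrier of 44.4 kcal/mol for step 2.

What has changed over both steps, read by the labels? From the first structure to the last, by the labels: C6-N2 is there at the end and was not at the start; C6-O3 was there at the start and is not at the end; C6-C1 forms and breaks again on the way.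

What does it mean to lay the two steps end to end? We have joined these steps, which the data set holds as separate entries: one entry's product is the next entry's reactant, and its energies in the two entries agree within 0.05 kcal/mol. The numbers do not say that a molecule would take this road.

Where does this chain of steps stop, and where is its top? The first group of numbers is about these two places. The end of this chain lies 16.6 kcal/mol above the starting molecule. No point of this chain lies higher than the saddle point of step 1, 69.7 kcal/mol above the starting molecule.

How does the height of the second saddle point come about, and how do the two steps compare? The second group of numbers is about that. The saddle point of step 2 lies 61.0 kcal/mol above the starting molecule: the product of step 1 lies 15.0 kcal/mol above the starting molecule, and step 2's barrier of 46.0 kcal/mol comes on top of that. The largest barrier, 69.7 kcal/mol, is step 1's, and no rise to a later saddle point is larger: judged by electronic energy, step 1 is the slowest step of this chain.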